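What barrier does the step `O=C(O)[C:3]#[C:9][C:8](=O)[OH:4]>>O=C(O)[C:3](=[C:9]=[C:8]=O)[OH:4]` have, how long are the two carbon-oxygen bonds at its transition state, and where along the path does that saddle point lie?

At first sight the forecaster pictured a shift of the hydroxyl oxygen O4 along the carbon chain, from the carboxyl carbon C8 to the alkyne carbon C3. The drawn structures fix what must change: O4-C3 forms, C8-O4 breaks, C9-C3 drops to a double bond and C8-C9 rises to a double bond. C3 keeps its carboxyl group in both structures, C8 keeps its other oxygen, and C9 stands between C3 and C8 with no substituent of its own.

The forecaster reasoned that the oxygen must bridge C8 and C3 in a ring of four atoms, O4, C8, C9 and C3. It expected this bridge to force badly bent angles at C9 and poor overlap at the migrating oxygen. The forecaster concluded that the barrier should owe its height to this bridge. The forecaster judged the step uphill because a ketene and an enol should both be less stable than the alkyne and the carboxylic acid they would replace. The forecaster argued that a step of this kind should push the transition state toward the product side. It concluded that the transition state should be late. The forecaster expected O4 to be bound more tightly to C3 than to C8 at the saddle point, with the forming O4-C3 distance the shorter of the two. It expected both distances to be stretched by the four-membered ring.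

The calculated path comes next. For the energies, unless something else is named, an energy here is an electronic energy at ωB97M-V/def2-TZVP on geometries from B3LYP-D3(BJ)/def2-SVP in the gas phase, and a barrier is counted from the minimum at the reactant end of the path. In the calculation, the path runs in one stage. The height of the climb is the opening question. On the geometries optimised at B3LYP-D3(BJ)/def2-SVP, the saddle point's and those of the minima on both sides, the barrier in electronic energy above the minimum at the reactant end of the path in the gas phase comes to 66.9 kcal/mol at B3LYP-D3(BJ)/def2-SVP, 71.6 kcal/mol at M06-2X/def2-TZVP and 66.9 kcal/mol at ωB97M-V/def2-TZVP. The blind forecast of 68.0 kcal/mol for the barrier in electronic energy above the minimum at the reactant end of the path at ωB97M-V/def2-TZVP//B3LYP-D3(BJ)/def2-SVP in the gas phase was 1.1 kcal/mol too high, which counts as a hit. The two ends of the path also differ from each other: the step comes with a reaction energy in electronic energy between the minima at the two ends of the path at ωB97M-V/def2-TZVP//B3LYP-D3(BJ)/def2-SVP in the gas phase that comes to 11.8 kcal/mol.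

The next question is the bond that breaks. The reactant holds its hydroxyl oxygen with C8-O4 measuring 1.34 Å at the reactant end of the path. The optimised saddle point has C8-O4 measuring 1.78 Å at the transition state. Concerning this breaking bond, the forecast of 1.90 Å for C8-O4 was 0.12 Å too long, which counts as a hit.

The other side of the oxygen's journey is the bond that forms. The product has O4-C3 measuring 1.35 Å at the product end of the path, and the saddle point has O4-C3 measuring 1.90 Å at the transition state. The forecast of 1.80 Å for O4-C3 was 0.10 Å too short, which counts as a hit. O4-C3 at the transition state, 1.90 Å, is longer than C8-O4, 1.78 Å. The forecast that O4 would be bound more tightly to C3, with O4-C3 the shorter of the two, does not hold.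

How far have the bonds come at the saddle point? For this question, bond orders are Wiberg bond orders in the IAO basis and charges are IAO charges, at B3LYP-D3(BJ)/def2-SVP. The two carbon-oxygen bonds show a bond order of 0.40 for O4-C3 at the transition state and a bond order of 0.49 for C8-O4. The two carbon-carbon bonds of the chain show a bond order of 2.10 for C9-C3 and a bond order of 1.14 for C8-C9. The migrating oxygen carries -0.45 e on O4 at the reactant end of the path and -0.59 e on O4 at the transition state. The carbon that receives it carries -0.07 e on C3 at the reactant end of the path and 0.13 e on C3 at the transition state. The carbon it leaves carries 0.52 e on C8 at the reactant end of the path and 0.54 e on C8 at the transition state. O4-C3 has covered 35% of the way to its product bond order, and C8-O4 has covered 58% of the way to its product bond order. C8-O4 is further along than O4-C3 at the transition state. The two forming and breaking bonds have made 47% of their change in bond order on average at the transition state, with a synchronicity of 0.75 at the transition state. As to where the saddle point lies along the path, the blind forecast that the transition state would be late does not hold: the saddle point is central.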